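`O=[C:8]1[CH:3]=[C:7](c2ccccc2)[C@@H:6]1C(F)(F)F>>O=[C:8]=[CH:3]/[C:7](c1ccccc1)=[CH:6]\C(F)(F)F`

`O=[C:8]1[CH:3]=[C:7](c2ccccc2)[C@H:6]1C1CC1>>O=[C:8]=[CH:3]/[C:7](c1ccccc1)=[CH:6]\C1CC1`

One class holds both reactions shown: taken from left to right as drawn, either one is an electrocyclic ring opening of a cyclobutenone to a vinylketene.

Single change between the two: the group on C6, a trifluoromethyl group in the trifluoromethyl member, a cyclopropyl group in the cyclopropyl member, joined through one of its ring carbons. The rest I can write once for both.

Left-hand side: a cyclobutenone, so a four-membered all-carbon ring with a carbonyl oxygen on one ring atom and a phenyl group on another. Going round the ring: C8 bears the oxygen, C3 bears one hydrogen, C7 bears the phenyl group, and C6 bears one hydrogen plus the varied group and closes back onto C8. The ring double bond is C3-C7.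

Right-hand side: an open chain, the vinylketene, with C8 and its oxygen at one end, then C3, then C7, and C6 at the other end.

Bonds, as drawn: C8-C6 breaks, and the ring is gone with it. C8-C3 rises to a double bond, which makes the ketene unit at C8. C7-C6 rises to a double bond. C3-C7 drops to a single bond.

Where the varied group sits: directly on C6, an atom whose bonds change, on both sides. On the left C6 is a ring stereocentre, singly bonded to C8 and C7. On the right it is the end carbon of the chain, doubly bonded to C7.

Both reaction energies are defined alike: the difference between the reactant and the product, each at its lowest located minimum, with the left-hand side subtracted; the four numbers rest on the structures optimised at B3LYP-D3(BJ)/def2-SVP; a difference of 1.0 kcal/mol or less is too close to call; above that, the lower reaction energy is the more negative or less positive one; the four reaction energies are electronic energies, computed for the gas phase.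

The trifluoromethyl member's reaction energy at B3LYP-D3(BJ)/def2-SVP amounts to 0.9 kcal/mol, the cyclopropyl member's to -0.4 kcal/mol: the cyclopropyl member is lower in reaction energy by 1.3 kcal/mol.

At B3LYP-D3(BJ)/def2-TZVP the reaction energy of the trifluoromethyl member is -2.6 kcal/mol and that of the cyclopropyl member -2.7 kcal/mol; neither is named as the lower, since 0.1 kcal/mol is too close to call.

Run the cyclopropyl member's reaction forwards and the trifluoromethyl member's backwards, on paper: the energy of that exchange is the cyclopropyl member's reaction energy less the trifluoromethyl member's.

The trifluoromethyl member's reaction energy shifts by -3.5 kcal/mol between B3LYP-D3(BJ)/def2-SVP and B3LYP-D3(BJ)/def2-TZVP; the cyclopropyl member's shifts by -2.3 kcal/mol; with its sign, the difference is -1.3 kcal/mol before and -0.1 kcal/mol after the change, 1.2 kcal/mol apart.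

The count for this class covers 350 pairs built from 307 reactions: the median sizes are 1.9 kcal/mol for the shift of a reaction energy and 0.7 kcal/mol for the change of a difference; in eight pairs out of ten the change stays at 1.4 kcal/mol or less; ranking is possible at B3LYP-D3(BJ)/def2-SVP for 259 pairs: at B3LYP-D3(BJ)/def2-TZVP the ranking comes out the same in 220, opposite in none, too close to call in 39; this pair is part of that count.

Looking ahead to the next pair of this class, no correction is applied: the difference at B3LYP-D3(BJ)/def2-SVP is taken over at B3LYP-D3(BJ)/def2-TZVP, and eight times out of ten that misses by 1.4 kcal/mol or less; the ranking is kept in 220 of 259 ranked pairs; the 0.7 kcal/mol of a difference compares with 1.9 kcal/mol for a reaction energy on its own: at least double; agreement between the two settings is counted; the accuracy of either level is a separate matter.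

Held against that rule, this pair's difference changes by 1.2 kcal/mol, within the rule's 1.4 kcal/mol; and a ranking is possible at B3LYP-D3(BJ)/def2-SVP (the cyclopropyl member lower) but not at B3LYP-D3(BJ)/def2-TZVP.

How often such an estimate holds was counted on some computed cases of the class; for further cases it may hold less often.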